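`C[C@@H:2]1[CH:1]=[C:4](Cl)[O:9]1>>C/[CH:2]=[CH:1]/[C:4](Cl)=[O:9]`

`C[Si](C)(C)C[C:4]1=[CH:1][C@H:2](C)[O:9]1>>C[Si](C)(C)C[C:4](/[CH:1]=[CH:2]/C)=[O:9]`

One class holds both reactions shown: taken from left to right as drawn, either one is a four-electron ring opening of a 2H-oxete.

Common to the chloro member and the (trimethylsilyl)methyl member is the left-hand side's ring: four atoms, one of them oxygen, with a methyl group on the saturated ring carbon. The labels run alike in both reactions. On the left-hand side, O9 is bonded to C2 and C4, C1 is bonded to C2 and C4, and C1 and C4 share a double bond. The methyl group stands on C2. The right-hand side of each reaction is an open chain with a carbonyl group at C4: an acyl chloride in the chloro member, a ketone in the (trimethylsilyl)methyl member. O9-C2 breaks, and the ring is gone. O9-C4 rises to a double bond, C1-C2 rises to a double bond, and C4-C1 drops to a single bond. The one group that is changed stands on C4, an atom whose bonds change, on both sides of each reaction. The chloro member carries a chloro group there, the (trimethylsilyl)methyl member a (trimethylsilyl)methyl group. In that group a methylene carbon is bonded to C4, and the silicon atom stands two bonds from C4.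

Two reaction energies within 1.0 kcal/mol of each other are too close to call; otherwise the more negative one is named as the lower; the same structures, those optimised at B3LYP-D3(BJ)/def2-SVP, are used at both levels; for both members the reaction energy is taken between the reactant and the product, each at its lowest located minimum, right-hand side less left-hand side; neither the kind of energy nor the medium changes: each number is an electronic reaction energy in the gas phase. At B3LYP/def2-SVP the reaction energy of the chloro member is -38.6 kcal/mol and that of the (trimethylsilyl)methyl member -27.5 kcal/mol: a difference of 11.1 kcal/mol, and the chloro member lies lower. The chloro member's reaction energy at B3LYP-D3(BJ)/def2-SVP amounts to -39.1 kcal/mol, the (trimethylsilyl)methyl member's to -28.2 kcal/mol: a difference of 10.9 kcal/mol, and the chloro member lies lower. The (trimethylsilyl)methyl member's reaction energy less the chloro member's equals the energy of an exchange on paper, in which the (trimethylsilyl)methyl member's reaction runs forwards and the chloro member's backwards. On going from B3LYP/def2-SVP to B3LYP-D3(BJ)/def2-SVP the reaction energy of the chloro member shifts by -0.5 kcal/mol, the one of the (trimethylsilyl)methyl member by -0.7 kcal/mol; with its sign, the difference is +11.1 kcal/mol before and +10.9 kcal/mol after the change, 0.2 kcal/mol apart. Within the class (368 counted pairs from 264 reactions), by size, reaction energies shift by 0.6 kcal/mol in the median and differences change by 0.3 kcal/mol; eight in ten differences change by no more than 0.6 kcal/mol; of 310 pairs with a lower member at B3LYP/def2-SVP, that member is still the lower at B3LYP-D3(BJ)/def2-SVP in 297, the other one in none, and the call is too close in 13; this pair is part of that count. If a further pair from the class is to be judged, the difference at B3LYP-D3(BJ)/def2-SVP can be put equal to the one at B3LYP/def2-SVP, a rule that is off by 0.6 kcal/mol or less eight times out of ten; of the 310 ranked pairs the ranking survives in 297; single reaction energies are shifted at least twice as much, 0.6 kcal/mol against 0.3 kcal/mol in the median; whether either level is right in itself, these counts do not say. This pair: a change of 0.2 kcal/mol in the difference, within the 0.6 kcal/mol that covers eight pairs in ten; and the chloro member keeps the lower reaction energy from B3LYP/def2-SVP to B3LYP-D3(BJ)/def2-SVP.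

How often such an estimate holds was counted on some computed cases of the class; for further cases it may hold less often.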